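Which bonds have to be made and which have to be broken in `C[Si:4](C)(C)[C:5](c1ccc(F)cc1)=[O:2]>>C[Si:4](C)(C)[O:2][C:5]c1ccc(F)cc1`? Si4-O2 has to form and Si4-C5 has to break. The step drawn here, read from left to right, is a 1,2-shift of silicon from carbon to oxygen in an acylsilane.

Take the reactant on its own and you are looking at one neutral molecule with no formal charge on any atom. What does C5 carry? It has three neighbours: Si4, O2 and a ring carbon, and it is bound to O2 by a double bond, which makes it the carbonyl carbon. What sits on silicon? Si4 bears three methyl groups, and its fourth bond runs to C5. O2 is bonded to C5 alone. Now look at the ring: you count six carbon atoms, one of them attached to C5, and a fluorine atom on the ring carbon opposite that point of attachment. Are the methyl groups or the ring touched? Neither is: the three methyl groups stay on Si4, the bond from C5 to the ring stays in place, and the fluorine stays where it is drawn. You can therefore put your finger on the three atoms that change their partners: Si4, C5 and O2. There is also C5-O2 to note, which drops to a single bond. What is new in the product, an isomer of the reactant? You find the Si4-O2 single bond, so O2 now links Si4 and C5, while C5 now bears just O2 and the ring, a divalent carbon as drawn.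

Counted from the reactant at its lowest located minimum: electronic energies, gas phase, geometries from B3LYP-D3(BJ)/def2-SVP throughout. This step's barrier reads 34.9 kcal/mol at B3LYP-D3(BJ)/def2-SVP and 31.5 kcal/mol at B3LYP-D3(BJ)/def2-TZVP, a move by -3.4 kcal/mol. Of its class 81 steps are computed alike: for them that move has a median of -3.6 kcal/mol, and eight of ten lie between -4.1 kcal/mol and -3.2 kcal/mol: this step lies inside that span. Add the class's median to a barrier at B3LYP-D3(BJ)/def2-SVP: in eight of ten or more of these steps the sum lay within 0.5 kcal/mol of the barrier at B3LYP-D3(BJ)/def2-TZVP; on a next step of the class allow for as much. This step's own sum, 31.3 kcal/mol, misses its barrier at B3LYP-D3(BJ)/def2-TZVP by 0.2 kcal/mol: within the allowance; without the median added the miss is 3.4 kcal/mol; this step is itself among the 81 steps counted.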